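Start with what is drawn. The molecule is `C[Si](C)(C)C/C=[C:2]1\[CH2:4][C:9](=O)[O:7]1`, a four-membered ring made of C2, C4, C9 and O7. C9 carries the carbonyl oxygen, C4 is a methylene, and O7 links C9 back to C2. C2 has a double bond pointing out of the ring, and the carbon at the other end of that double bond bears the trimethylsilylmethyl group. The ring can come apart by cutting two opposite bonds, and a four-membered ring has two such pairs. Each path touches all four ring bonds: two break, and the other two stay.

One pair gives the first path, `C[Si](C)(C)C/C=[C:2]1\[CH2:4][C:9](=O)[O:7]1>>C[Si](C)(C)CC=[C:2]=[O:7].O=[C:9]=[CH2:4]`. Here C4-C2 and C9-O7 break. C4-C9 gains double-bond character, and O7-C2 gains double-bond character as well. The fragments are two ketenes, `C[Si](C)(C)CC=C=O` with the silicon chain and the parent `C=C=O`.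

The other pair gives the second path, `C[Si](C)(C)C/C=[C:2]1\[CH2:4][C:9](=O)[O:7]1>>C[Si](C)(C)CC=[C:2]=[CH2:4].O=[C:9]=[O:7]`. Here C4-C9 and O7-C2 break. C4-C2 gains double-bond character, and so does C9-O7. Out come carbon dioxide, `O=C=O`, and the allene `[CH2:4]=[C:2]=CC[Si](C)(C)C`. On both paths the silicon chain leaves on the fragment that holds C2. Nothing on the drawing says which pair goes.

The forecaster reasoned that the ketene route would run the ring-building process backwards. The forecaster pictured the two ring bonds loosening together with little charge build-up. The forecaster thought that the carbon dioxide route would be more zwitterionic, since a cumulated diene would have to form inside a collapsing ring. The forecaster argued that the trimethylsilylmethyl group would help that route a little, but that this help would be too small to overturn the ring's own preference for two ketenes. The forecaster expected that the ketene loss would have the lower barrier by a moderate margin.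

Energies are given in electronic energy at ωB97M-V/def2-TZVP//B3LYP-D3(BJ)/def2-SVP in the gas phase, unless something else is named, and a barrier is counted from the reactant at its lowest located minimum. On the order of the two barriers, the blind forecast that the loss of a ketene path would have the lower barrier does not hold: the barrier in electronic energy above the reactant at its lowest located minimum at ωB97M-V/def2-TZVP//B3LYP-D3(BJ)/def2-SVP in the gas phase on the loss of carbon dioxide path, 49.7 kcal/mol, is lower than that on the loss of a ketene path, 52.9 kcal/mol. The blind forecast of 5.0 kcal/mol for the gap by which the loss of a ketene path would lie below the other, both barriers taken in electronic energy above the reactant at its lowest located minimum at ωB97M-V/def2-TZVP//B3LYP-D3(BJ)/def2-SVP in the gas phase, came out 8.2 kcal/mol too large.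

What do the two transition states look like? By bond order is meant the Wiberg bond order in the IAO basis, at B3LYP-D3(BJ)/def2-SVP. On the ketene side, the saddle point has lengths of 1.68 Å for C4-C2 and 2.42 Å for C9-O7 at the transition state of the loss of a ketene path. C4-C2 has made 33% of its change in bond order, and C9-O7 has made 85% of its change in bond order. C9-O7 is further along than C4-C2 at the transition state of the loss of a ketene path. The two ring bonds thus loosen out of step, not together as the forecaster pictured. Placed along the reaction path, the transition state of the loss of a ketene path is central.

The carbon dioxide side opens the other pair of bonds, and its saddle point has lengths of 1.80 Å for C4-C9 and 2.14 Å for O7-C2 at the transition state of the loss of carbon dioxide path. C4-C9 has made 42% of its change in bond order, and O7-C2 has made 79% of its change in bond order. Comparing the two ring bonds there, at the transition state of the loss of carbon dioxide path, C4-C9 is less advanced than O7-C2. The transition state of the loss of carbon dioxide path is late.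

Now the two paths side by side: the loss of carbon dioxide path is favoured over the loss of a ketene path, of the paths computed. The barrier in electronic energy above the reactant at its lowest located minimum at ωB97M-V/def2-TZVP//B3LYP-D3(BJ)/def2-SVP in the gas phase of the loss of carbon dioxide path lies 3.2 kcal/mol below that of the loss of a ketene path. On the product side, the reaction energy in electronic energy between the separate, relaxed molecules of the two sides at ωB97M-V/def2-TZVP//B3LYP-D3(BJ)/def2-SVP in the gas phase on the loss of a ketene path, 29.9 kcal/mol, is higher than that on the loss of carbon dioxide path, 1.7 kcal/mol. Back at the level of the geometries, the barrier in electronic energy above the reactant at its lowest located minimum at B3LYP-D3(BJ)/def2-SVP in the gas phase on the loss of a ketene path, 50.9 kcal/mol, is higher than that on the loss of carbon dioxide path, 46.5 kcal/mol.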